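`C1C[N+:4]([O-:1])=[CH:3]C1.C[C:7]#[C:5]c1cccnc1`

Start with the ring of five atoms in which the bonds change: O1, N4, C3, C7 and C5. Keep those labels in view while you read the reaction as drawn: `C1C[N+:4]([O-:1])=[CH:3]C1.C[C:7]#[C:5]c1cccnc1>>C[C:7]1=[C:5](c2cccnc2)[O:1][N:4]2CCC[C@@H:3]21`. As drawn, from left to right, this step is a 1,3-dipolar cycloaddition of a nitrone to an alkyne.

Take the left-hand molecule, `[O-:1][N+:4]1=[CH:3]CCC1`. Its ring has five members: one nitrogen, one carbon that carries a single hydrogen, and three methylene carbons. Now the labels. N4 bears O1 and carries the formal positive charge, O1 carries the formal negative charge, and N4 is joined to C3 by a double bond.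

Turn to the right-hand molecule, `C[C:7]#[C:5]c1cccnc1`. You see C7 and C5 joined by a triple bond. C7 bears a methyl group, and C5 bears the pyridine ring, attached at the ring carbon next but one to the ring nitrogen.

Now lay the two molecules side by side and read off what the drawing demands. Two bonds form, C3-C7 and O1-C5, and these close the ring you started with. C3-N4 drops to a single bond. C7-C5 goes from a triple bond to a double bond. The drawn product is `C[C:7]1=[C:5](c2cccnc2)[O:1][N:4]2CCC[C@H:3]12`, which has two five-membered rings sharing one bond, alongside the pyridine ring. In it, the methyl group is still on C7 and the pyridine ring is still on C5.

To follow the path, you need to know how its energies and bonds are counted. Unless something else is named, barriers are counted from the complex of the two partners and given in electronic energy, in the gas phase, at B3LYP-D3(BJ)/def2-SVP. The bond orders are of Wiberg's kind, in the IAO basis.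

Keep your eye on C3 and C7, and on O1 and C5. Where do they stand near the start? 3% of the way along the stretch of the path in which the bonds change, the electronic energy at B3LYP-D3(BJ)/def2-SVP in the gas phase lies 10.1 kcal/mol above the complex of the two partners; C3-C7 measures 2.69 Å (bond order 0.05), O1-C5 measures 2.51 Å (0.06).

Where does the transition state lie? 42% of the stretch of the path in which the bonds change lies before the transition state.

How high is it? The calculation gives a barrier that comes to 18.2 kcal/mol in electronic energy above the complex of the two partners at B3LYP-D3(BJ)/def2-SVP in the gas phase. Beside it stands a barrier that comes to 20.4 kcal/mol in electronic energy above the complex of the two partners at ωB97M-V/def2-TZVP//B3LYP-D3(BJ)/def2-SVP in the gas phase.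

And how far have the forming bonds come at that point? Early or late is judged here by the bond orders: on average the two forming bonds have come 32% of their way at the transition state (early under 40%, late over 60%), which makes it early; the place on the way, in per cent of the stretch, is a second measure. The path runs in one stage.

Then go back to C3-C7 and O1-C5 once more. 51% of the way along the stretch of the path in which the bonds change, the electronic energy at B3LYP-D3(BJ)/def2-SVP in the gas phase lies 17.0 kcal/mol above the complex of the two partners; C3-C7 measures 2.07 Å (bond order 0.48), O1-C5 measures 2.03 Å (0.40).

From the point at 51% of that stretch the energy has 53.8 kcal/mol yet to fall to the minimum at the product end of the path. Next comes a reaction energy that comes to -36.8 kcal/mol in electronic energy between the minima at the two ends of the path at B3LYP-D3(BJ)/def2-SVP in the gas phase.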